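Let us put the first structure on the board and look at it before anything changes: `C/C(N)=C(/O)C(N)=O`, and with labels `N[C:1](=O)/[C:4](O)=[C:9](/[NH2:6])[CH3:5]`. At its centre is a carbon-carbon double bond between C4 and C9. C4 carries a hydroxyl group and the carbon C1 of a primary amide group. C9 carries the amino nitrogen N6 and the methyl carbon C5. As drawn, the molecule is an open chain and neutral at every atom.

Labels run through the whole chain; which of several like atoms carries a label into the next step is our convention and no finding. From the first structure to the last, by the labels: C5-C4 and C1-C9 are there at the end and were not at the start; C5-C9 and C1-C4 were there at the start and are not at the end.

That gives us our questions. In what steps do the carbon groups change places? What does the molecule between the two steps look like? How high is each saddle point, and how far has each changing bond come there?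

We take the first step by itself. In step 1 C5-C4 forms and C5-C9 breaks. On the board that gives `CC(O)([C-]=[NH2+])C(N)=O`, with labels `N[C:1](=O)[C:4](O)([C-:9]=[NH2+:6])[CH3:5]`. We read the drawing atom by atom. In this product the methyl carbon C5 is bonded to C4. C4 now has four single bonds as drawn: to the hydroxyl oxygen, to C5, to the amide carbon C1 and to C9. C9 is left with two neighbours, C4 and N6, and is drawn with a negative formal charge. N6 has its two hydrogens and is drawn with a positive formal charge. As drawn, C4-C9 drops to a single bond and C9-N6 rises to a double bond. The amide group itself, with its carbonyl oxygen and its own nitrogen, is drawn alike on both sides of this step. Set side by side, the two drawings differ by a methyl group that is on C9 in the reactant and on C4 in the product.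

What does that cost? At B3LYP-D3/TZVP in the gas phase, all energies are electronic energies, without zero-point or thermal corrections; a barrier counts from the molecule before its step, optimised on its own. The RGD1 data set reports no path followed from any of these saddle points at a DFT level: it tied each to its reaction by a trained classifier; the energies, at B3LYP-D3/TZVP, are the set's; the bond orders and charges, at B3LYP-D3(BJ)/def2-SVP on its geometries, are ours. The calculation finds a barrier of 65.7 kcal/mol for step 1. With it comes a reaction energy of 30.5 kcal/mol for step 1. The way back from this product meets a reverse barrier of 35.2 kcal/mol for step 1.

Now the picture at the saddle point. Three of the four labelled atoms, C4, C5 and C9, form a ring there, and N6 is outside that ring, on a bond that changes. How long are the two bonds to C5 in the ring? The optimised structure has lengths of 2.03 Å for C5-C4 and 1.93 Å for C5-C9 at the saddle point of step 1. For bond orders we need a convention: charges are IAO charges and bond orders are Wiberg bond orders in the IAO basis, at B3LYP-D3(BJ)/def2-SVP on the data set's geometries. On that scale we find C5-C4 with a bond order of 0.40 at the saddle point of step 1 and C5-C9 with a bond order of 0.49. The two bonds that change their order alone come out as C4-C9 with a bond order of 1.31 and C9-N6 with a bond order of 1.30.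

We turn to the second step, and its reactant is the molecule just drawn. C9 has two neighbours in it, and next to C9 stands C4 with the amide carbon C1 on it. In step 2 C1-C9 forms and C1-C4 breaks. That gives `C/C(O)=C(\N)C(N)=O`, with labels `N[C:1](=O)/[C:9](=[C:4](\O)[CH3:5])[NH2:6]`. In this product C9 carries the amide carbon C1 and the amino nitrogen N6, while C4 carries the hydroxyl group and the methyl group. The formal charges are gone from the drawing. As drawn, C9-C4 rises to a double bond and C9-N6 drops to a single bond. Here too the inside of the amide group is drawn alike on both sides of the step; what differs is the carbon to which C1 is attached.

How high is this saddle point above its own reactant? For this step the computed result is a barrier of 32.0 kcal/mol for step 2. Beside it stands a reaction energy of -37.8 kcal/mol for step 2. The reverse reaction out of this product meets a reverse barrier of 69.8 kcal/mol for step 2.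

At this saddle point three of the four labelled atoms form a ring as well, here C1, C4 and C9, with N6 outside it. The ring has lengths of 1.91 Å for C1-C9 and 2.01 Å for C1-C4 at the saddle point of step 2. Its two changing bonds show C1-C9 with a bond order of 0.45 and C1-C4 with a bond order of 0.37. Around them we read C9-C4 with a bond order of 1.30 and C9-N6 with a bond order of 1.32.

With all three structures on the board, we may lay the two steps end to end and ask about their energies as one line. The numbers do not say that a molecule would take this road: the data set holds each step as an entry of its own, and the joining is ours: one entry's product is the next entry's reactant, and its energies in the two entries agree within 0.05 kcal/mol. How is the height of the second saddle point made? The product of step 1 lies 30.5 kcal/mol above the starting molecule; step 2's barrier is 32.0 kcal/mol; so its saddle point lies 62.5 kcal/mol above the starting molecule. And where is the top of the line? The highest point of this chain is the saddle point of step 1, 65.7 kcal/mol above the starting molecule. Where does that leave the third structure? This chain ends 7.3 kcal/mol below the starting molecule. On the two barriers set side by side: step 1 has the largest barrier, 65.7 kcal/mol, which is also the largest rise to any later saddle point: judged by electronic energy, it is the slowest step of this chain.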